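The 3,5-difluorophenyl member: `C[C:6]([CH3:7])=[CH:8][C-:9](C)[N+:1]#[C:4]c1cc(F)cc(F)c1>>C[C:6](=[CH2:7])/[CH:8]=[C:9](C)\[N:1]=[CH:4]\c1cc(F)cc(F)c1`. The isopropyl member: `CC(C)[C:4]#[N+:1][C-:9](C)[CH:8]=[C:6](C)[CH3:7]>>CC(C)/[CH:4]=[N:1]/[C:9](C)=[CH:8]\[C:6](C)=[CH2:7]`.

The pair shown is made of two reactions of a single class: each time, from left to right as drawn, a [1,6] shift of hydrogen from a methyl group, cis to the dipole on the far carbon of the vinyl group, to the nitrile carbon of a C-vinyl nitrile ylide, giving a 2-azatriene.

The single change between the two structures is the group on C4: a 3,5-difluorophenyl ring in the 3,5-difluorophenyl member, an isopropyl group in the isopropyl member. On the left-hand side of each reaction stands the ylide. Its chain runs from that group through the nitrile carbon C4 to the positively charged nitrogen N1, then to the negatively charged carbon C9, which bears a methyl group, and on through C8 to C6. C6 bears two methyl groups, and the carbon of one of them, C7, holds H7. On the right-hand side stands the neutral azatriene. It has one bond that the left-hand side lacks, H7-C4, and H7-C7 is lost. In both reactions C7-C6 rises to a double bond, C8-C9 rises to a double bond, and C6-C8 drops to a single bond. The triple bond between the nitrile carbon and the nitrogen is drawn as a double bond on the right-hand side, and both formal charges are gone. On each side the changed group sits directly on C4, an atom whose bonds change. It stands at the opposite end of the chain from C7, with N1, C9, C8 and C6 lying between C4 and C7.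

Two reaction energies within 1.0 kcal/mol of each other are too close to call; otherwise the more negative one is named as the lower; one definition serves both members: right-hand side less left-hand side, taken between the reactant and the product, each at its lowest located minimum; the four reaction energies are computed at B3LYP-D3(BJ)/def2-SVP for the gas phase; reactants and products keep the structures optimised at B3LYP-D3(BJ)/def2-SVP, where their harmonic frequencies are computed as well; the conditions behind a free energy are an ideal gas at 1 atm for each molecule, and 298.15 K.

The 3,5-difluorophenyl member has a reaction energy of -25.5 kcal/mol in electronic energy, the isopropyl member one of -22.6 kcal/mol; the 3,5-difluorophenyl member's reaction energy is the lower of the two, by 2.9 kcal/mol.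

The 3,5-difluorophenyl member's reaction energy in free energy amounts to -22.6 kcal/mol, the isopropyl member's to -20.1 kcal/mol; the two differ by 2.5 kcal/mol, with the 3,5-difluorophenyl member the lower.

The difference, the isopropyl member's reaction energy less the 3,5-difluorophenyl member's, is itself a reaction energy: that of a formal exchange, the isopropyl member's reaction run forwards and the 3,5-difluorophenyl member's run backwards.

The shifts from electronic energy to free energy are +2.9 kcal/mol (the 3,5-difluorophenyl member) and +2.5 kcal/mol (the isopropyl member); with its sign, the difference is +2.9 kcal/mol before and +2.5 kcal/mol after the change, 0.4 kcal/mol apart.

Within the class (123 counted pairs from 113 reactions), signs aside, the median is 2.1 kcal/mol for a reaction energy's shift and 0.5 kcal/mol for a difference's change, and 1.0 kcal/mol bounds the change in eight pairs out of ten; for the 88 pairs that can be ranked in electronic energy, the ranking in free energy is the same in 78, reversed in none and too close to call in 10; this pair was itself counted for the class.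

In the case of one more pair from this class, estimate the difference in free energy by the one in electronic energy; eight times out of ten the two lie within 1.0 kcal/mol; the lower member stays the lower in 78 of 88 pairs that can be ranked; for a single reaction energy the median shift is 2.1 kcal/mol: at least twice a difference's 0.5 kcal/mol; whether the harmonic treatment is right in itself, these counts do not say.

The rule, applied to this pair, misses by 0.4 kcal/mol, within the 1.0 kcal/mol allowed; the ranking is the same both times: the 3,5-difluorophenyl member lies lower in electronic energy and in free energy.

How often such an estimate holds was counted on some computed cases of the class; for further cases it may hold less often.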